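The bicycle `C[Si](C)(C)[C:7]1=[C:2](C#N)[C@H:5]2O[C@@H:6]1[CH:1]=[CH:3]2` carries a trimethylsilyl group on C7 and a cyano group on C2, the two ends of one double bond. C7 is bonded to the bridgehead C6, and C2 is bonded to the bridgehead C5. An oxygen atom bridges C5 and C6, while C1 and C3 form the other bridge, with C3 on C5 and C1 on C6. The reaction as drawn is `C[Si](C)(C)[C:7]1=[C:2](C#N)[C@H:5]2O[C@@H:6]1[CH:1]=[CH:3]2>>C[Si](C)(C)[c:7]1[c:2](C#N)[cH:5]o[cH:6]1.[CH:3]#[CH:1]`: C5-C3 and C6-C1 break, a furan remains and acetylene leaves. The second member, `COc1ccccc1[C:7]1=[C:2](C#N)[C@H:5]2[CH:3]=[CH:1][C@@H:6]1O2`, carries a 2-methoxyphenyl group on C7 instead. The changed group therefore stands beside C6, an atom that loses a bond, while C7 itself loses none.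

The forecaster reasoned that neither group would touch the breaking bonds directly. It reasoned that any effect would act through the balance between the reactant alkene and the developing furan. The forecaster thought the 2-methoxyphenyl group would conjugate with the reactant double bond across from the cyano group. It reasoned that this ring would give up part of that conjugation on the way to the furan, and that the barrier would go up a little. The trimethylsilyl group was thought to add almost nothing to the reactant alkene. The forecaster argued that silicon would help with charge polarization at C7. The forecaster expected the two barriers to lie close together, with the trimethylsilyl member somewhat lower.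

Barriers are counted from the reactant at its lowest located minimum; unless something else is named they are given in electronic energy, in the gas phase, at ωB97M-V/def2-TZVP//B3LYP-D3(BJ)/def2-SVP. On the order of the two members, the blind forecast that the trimethylsilyl member would have the lower barrier holds: the barrier in electronic energy above the reactant at its lowest located minimum at ωB97M-V/def2-TZVP//B3LYP-D3(BJ)/def2-SVP in the gas phase for the trimethylsilyl member, 41.7 kcal/mol, is lower than that for the 2-methoxyphenyl member, 43.8 kcal/mol. For the size of the gap, the blind forecast of 1.5 kcal/mol for the gap by which the trimethylsilyl member would lie below the other, both barriers taken in electronic energy above the reactant at its lowest located minimum at ωB97M-V/def2-TZVP//B3LYP-D3(BJ)/def2-SVP in the gas phase, came out 0.6 kcal/mol too small, which counts as a hit. With the group on C7 as the one change, the barrier in electronic energy above the reactant at its lowest located minimum at ωB97M-V/def2-TZVP//B3LYP-D3(BJ)/def2-SVP in the gas phase of the trimethylsilyl member lies 2.1 kcal/mol below that of the 2-methoxyphenyl member.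

The transition states come next. The charges are IAO charges and the bond orders are of Wiberg's kind, in the IAO basis, at B3LYP-D3(BJ)/def2-SVP. At C6, beside the changed group, C6-C1 at the transition state of the 2-methoxyphenyl member, 2.16 Å, is shorter than that bond at the transition state of the trimethylsilyl member, 2.20 Å. Across the ring at C5, C5-C3 at the transition state of the trimethylsilyl member, 2.10 Å, is shorter than that bond at the transition state of the 2-methoxyphenyl member, 2.16 Å. Within the trimethylsilyl member, C5-C3 at the transition state of the trimethylsilyl member, 2.10 Å, is shorter than C6-C1, 2.20 Å. Within the 2-methoxyphenyl member, C5-C3 at the transition state of the 2-methoxyphenyl member, 2.16 Å, and C6-C1, 2.16 Å, are about the same, and at the transition state of the 2-methoxyphenyl member, C6-C1 and C5-C3 are about equally far along. The transition state of the trimethylsilyl member is central, and the transition state of the 2-methoxyphenyl member is late. For the charges on the reacting carbons, the two members are about the same in the charge on C5, the charge on C6, the charge on C1 and the charge on C3, all at the transition state. Where the step ends, the reaction energy in electronic energy between the separate, relaxed molecules of the two sides at ωB97M-V/def2-TZVP//B3LYP-D3(BJ)/def2-SVP in the gas phase for the 2-methoxyphenyl member, 19.7 kcal/mol, is higher than that for the trimethylsilyl member, 16.0 kcal/mol. For comparison, the barrier in electronic energy above the reactant at its lowest located minimum at B3LYP-D3(BJ)/def2-SVP in the gas phase for the 2-methoxyphenyl member, 39.8 kcal/mol, is higher than that for the trimethylsilyl member, 37.2 kcal/mol.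

Does the C5-C3 distance at the transition state go along with the barrier?

In this pair the lower barrier in electronic energy above the reactant at its lowest located minimum at ωB97M-V/def2-TZVP//B3LYP-D3(BJ)/def2-SVP in the gas phase goes with the shorter C5-C3 distance at the transition state.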